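`N#Cc1ccc([C:4]2=[C:8](C#N)[C:10](=[O:9])[C:3](=[O:6])[O:7]2)cc1`

The drawing comes first. An aryl ring with a cyano group on it sits on C4. A second cyano group sits on C8. C10 carries O9 as a carbonyl oxygen, and C3 carries O6 the same way. O7 ties C3 back to C4. The ring in the reactant has five atoms. I write the step out in full: `N#Cc1ccc([C:4]2=[C:8](C#N)[C:10](=[O:9])[C:3](=[O:6])[O:7]2)cc1>>N#Cc1ccc([C:4]([C:8](C#N)=[C:10]=[O:9])=[O:7])cc1.[C-:3]#[O+:6]`.

As drawn, from left to right, this step is a loss of carbon monoxide from a furan-2,3-dione to an alpha-oxoketene.

I read the changes off the drawing. Two bonds break: O7-C3 and C3-C10. C3 leaves with O6 as `[C-]#[O+]`. The other fragment is `N#C[C:8](=[C:10]=[O:9])[C:4](=[O:7])c1ccc(C#N)cc1`. O7-C4 rises to a double bond. C8-C4 drops to a single bond. C10-C8 rises to a double bond. That is all the drawing gives me.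

Next I take the forecaster's reasoning from the structures alone. The forecaster reasoned that a lone pair on O7 would push toward C4. It expected O7-C3 to stretch first. C3 would still hang on C10 at that stage, and C3-C10 would let go only afterwards. The forecaster concluded that the path would run in two stages. The forecaster thought the stabilisation from the aryl ring and the cyano group would be only partly developed at the saddle, so it expected the transition state in the middle of the path. The forecaster also guessed the height of the barrier for this ring opening.

Now I walk the path. Unless something else is named, barriers are counted from the minimum at the reactant end of the path and given in electronic energy, in the gas phase, at B3LYP-D3(BJ)/def2-SVP. The charges are IAO charges and the bond orders are of Wiberg's kind, in the IAO basis. I watch O7-C3 and C3-C10 on the climb: once 25% of the stretch of the path in which the bonds change lies behind, the electronic energy at B3LYP-D3(BJ)/def2-SVP in the gas phase has come to 23.1 kcal/mol above the minimum at the reactant end of the path; O7-C3 measures 1.86 Å (bond order 0.45), C3-C10 measures 1.75 Å (0.70).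

Where does the transition state lie? The transition state lies at 57% of the stretch of the path in which the bonds change. Now its position by bond order: the blind forecast that the transition state would be central does not hold: the two breaking bonds have made 75% of their change in bond order at the transition state, on average: by that measure (under 40% early, over 60% late) it is late; where it lies on the way, in per cent of the stretch, is another measure.

Do O7-C3 and C3-C10 change together or one after the other? The blind forecast that O7-C3 would change before C3-C10 along the path holds: along the path C3-C10 lags behind O7-C3. I pin down each bond. O7-C3 is half changed at 24% of the stretch of the path in which the bonds change, and C3-C10 is half changed at 44% of that stretch. The blind forecast that the path would run in two stages does not hold: the path runs in one stage.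

How high is the saddle? The calculation gives a 28.0 kcal/mol barrier above the minimum at the reactant end of the path, in electronic energy at ωB97M-V/def2-TZVP//B3LYP-D3(BJ)/def2-SVP in the gas phase. The path's own figure is a 31.5 kcal/mol barrier above the minimum at the reactant end of the path, in electronic energy at B3LYP-D3(BJ)/def2-SVP in the gas phase. The blind forecast of 31.0 kcal/mol for the barrier in electronic energy above the minimum at the reactant end of the path at B3LYP-D3(BJ)/def2-SVP in the gas phase turned out 0.5 kcal/mol too low, which counts as a hit.

I check O7-C3 and C3-C10 again: once 76% of the stretch of the path in which the bonds change lies behind, the electronic energy at B3LYP-D3(BJ)/def2-SVP in the gas phase has come to 30.5 kcal/mol above the minimum at the reactant end of the path; O7-C3 measures 2.36 Å (bond order 0.10), C3-C10 measures 2.44 Å (0.13).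

From the point at 76% of that stretch the energy has 7.8 kcal/mol yet to fall to the minimum at the product end of the path. The step has a reaction energy that comes to 22.7 kcal/mol between the minima at the two ends of the path, in electronic energy at B3LYP-D3(BJ)/def2-SVP in the gas phase. This step's reaction energy is better taken from ωB97M-V/def2-TZVP, which on the same geometries gives +13.7 kcal/mol.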